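In `C[N-:5][N+:1]#[C:8]C(F)(F)F` a methyl group sits on N5, which carries the negative charge, and a trifluoromethyl group sits on C8, beyond the positively charged N1. In `CC(C)(CC#N)[CH:9]=[O:4]` the aldehyde carbon C9 carries one hydrogen and is joined to a quaternary carbon that bears two methyl groups and a methylene group with a cyano group on it.

The reaction as drawn is `C[N-:5][N+:1]#[C:8]C(F)(F)F.CC(C)(CC#N)[CH:9]=[O:4]>>CC(C)(CC#N)[C@H:9]1[N:5](C)[N:1]=[C:8](C(F)(F)F)[O:4]1`. As drawn, from left to right, this step is a 1,3-dipolar cycloaddition of a nitrile imine to a carbonyl group. C8-O4 forms and N5-C9 forms, N1-C8 drops from a triple to a double bond, and O4-C9 drops to a single bond. The product holds a ring of five atoms.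

How high is the barrier of this step? The answer needs a kind of energy and a starting point. For a first figure, what follows is electronic energy at ωB97M-V/def2-TZVP on geometries from B3LYP-D3(BJ)/def2-SVP in the gas phase, with each barrier counted from the separated molecules, wherever nothing else is named. The step has a 6.0 kcal/mol barrier at ωB97M-V/def2-TZVP//B3LYP-D3(BJ)/def2-SVP in the gas phase, in electronic energy, above the separated molecules.

What happens to this figure as each kind of energy comes in? The vibrations enter through their zero-point energy, and the step then has a 7.6 kcal/mol barrier at ωB97M-V/def2-TZVP//B3LYP-D3(BJ)/def2-SVP in the gas phase, in electronic energy with zero-point energy, above the separated molecules. Next comes a 6.8 kcal/mol barrier at ωB97M-V/def2-TZVP//B3LYP-D3(BJ)/def2-SVP in the gas phase, in enthalpy, above the separated molecules. The free energy gives the step a 23.5 kcal/mol barrier at ωB97M-V/def2-TZVP//B3LYP-D3(BJ)/def2-SVP in the gas phase, in free energy (harmonic, 1 atm), above the separated molecules.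

The soft vibrations can be handled in another way. The treatment of low modes after Grimme places the entropy of each vibration between that of a harmonic oscillator and that of a free rotor, closer to the rotor the softer the vibration, while zero-point energy and enthalpy stay harmonic. This treatment brings a 23.1 kcal/mol barrier at ωB97M-V/def2-TZVP//B3LYP-D3(BJ)/def2-SVP in the gas phase, in free energy (low modes after Grimme, 1 atm), above the separated molecules.

What does the standard state do? Its change gives a 21.6 kcal/mol barrier at ωB97M-V/def2-TZVP//B3LYP-D3(BJ)/def2-SVP in the gas phase, in free energy (harmonic, 1 M), above the separated molecules. The treatment after Grimme gives, for the same standard state, a 21.2 kcal/mol barrier at ωB97M-V/def2-TZVP//B3LYP-D3(BJ)/def2-SVP in the gas phase, in free energy (low modes after Grimme, 1 M), above the separated molecules.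

From where is the barrier counted? The two partners also form a complex, and this minimum is a starting point of its own. From there the step has a 12.2 kcal/mol barrier at ωB97M-V/def2-TZVP//B3LYP-D3(BJ)/def2-SVP in the gas phase, in electronic energy, above the complex of the two partners. The free energy gives a 15.4 kcal/mol barrier at ωB97M-V/def2-TZVP//B3LYP-D3(BJ)/def2-SVP in the gas phase, in free energy (harmonic, 1 atm), above the complex of the two partners.

How far apart do the two starting points lie? Counted from the complex of the two partners the barrier in electronic energy at B3LYP-D3(BJ)/def2-SVP in the gas phase is 10.2 kcal/mol higher than counted from the separated molecules. Keep basis-set superposition in mind: with a double-zeta basis, partners that sit close use each other's basis functions, so the complex and the saddle point both come out a few kcal/mol too low relative to the separated molecules.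

Where does the step lead? The path has a reaction energy of -43.2 kcal/mol at B3LYP-D3(BJ)/def2-SVP in the gas phase, in electronic energy, between the minima at the two ends of the path. The same path has a reaction energy of -51.9 kcal/mol at ωB97M-V/def2-TZVP//B3LYP-D3(BJ)/def2-SVP in the gas phase, in electronic energy, between the minima at the two ends of the path.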